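How high is the barrier in `CC(=O)/[CH:8]=[N+:7](\C)[CH2-:1].COC[CH:2]=[CH2:9]>>COC[C@H:2]1[CH2:1][N:7](C)[C@@H:8](C(C)=O)[CH2:9]1`, and what does its transition state look like?

On seeing the structures, the forecaster thought that the acetyl group on C8 would draw negative charge away from that carbon, so that C8 would be the less nucleophilic end. The forecaster reasoned that the bare methylene end C1 should hold the highest occupied orbital. Keep those two thoughts in mind while we read the drawing together.

The step drawn here, read from left to right, is a 1,3-dipolar cycloaddition of an azomethine ylide to an alkene.

Partner A is `[CH2-:1]/[N+:7](C)=[CH:8]/C(C)=O`, which bears C1, N7 and C8, and partner B is `[CH2:9]=[CH:2]COC`, which bears C2 and C9.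

N7 carries a methyl group and stands between C1 and C8, so the chain C1-N7-C8 is the three-atom unit that joins onto the alkene. C2 bears the methoxymethyl group, and C9 is the terminal carbon of the alkene. Two bonds form, C1-C2 and C8-C9, and C9-C2 and N7-C8 each drop to a single bond. The drawn product `COC[C@@H]1C[C@H](C(C)=O)N(C)C1` holds a five-membered ring.

Now the forecaster's road to a barrier. The forecaster judged that the methoxymethyl group would do nothing much to lower the empty orbital of partner B. It reasoned that partner A would have to give up its delocalization on the way to the transition state. The forecaster concluded that both of these costs would show in the barrier.

Then the road to a geometry. The forecaster argued that the attack of C1 on C2 should be the electronically driven event. It expected C1-C2 to be the shorter of the two distances at the transition state, and it expected C8-C9 to trail behind. The forecaster pictured both distances as still stretched past a finished single bond, and it concluded that the transition state would be central.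

Now let the calculation answer, one item at a time. Along the path the bonds change in one stage, and the saddle point has a single imaginary frequency of 345i cm-1. Along the motion that crosses this saddle point, of the stretching of the two forming bonds in the imaginary mode, C1-C2 makes up 68%.

Take the two carbon-carbon distances one at a time. The optimised structure has C8-C9 at 2.45 Å at the transition state. The forecast of 2.40 Å for C8-C9 turned out 0.05 Å too short, which counts as a hit. The other new bond comes out with C1-C2 at 2.26 Å. The forecast of 2.20 Å for C1-C2 turned out 0.06 Å too short, which counts as a hit. For scale, the finished ring has C8-C9 at 1.54 Å at the product end of the path and C1-C2 at 1.56 Å.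

Next comes the energy. Unless something else is named, barriers are counted from the complex of the two partners and given in free energy (harmonic, 1 atm), in the gas phase, at ωB97M-V/def2-TZVP//B3LYP-D3(BJ)/def2-SVP. The climb comes out as a barrier of 10.2 kcal/mol in free energy (harmonic, 1 atm) above the complex of the two partners at ωB97M-V/def2-TZVP//B3LYP-D3(BJ)/def2-SVP in the gas phase. The blind forecast of 22.0 kcal/mol for the barrier in free energy (harmonic, 1 atm) above the complex of the two partners at ωB97M-V/def2-TZVP//B3LYP-D3(BJ)/def2-SVP in the gas phase turned out 11.8 kcal/mol too high.

What do the two partners pay at the saddle point? The electronic distortion energy of partner A at B3LYP-D3(BJ)/def2-SVP in the gas phase, 9.4 kcal/mol, and that of partner B, 9.0 kcal/mol, are about the same. Between the two partners acts an electronic interaction energy of -19.0 kcal/mol between the two distorted partners at the transition state at B3LYP-D3(BJ)/def2-SVP in the gas phase. For the step as a whole, the calculation has a reaction energy of -45.7 kcal/mol in free energy (harmonic, 1 atm) between the minima at the two ends of the path at ωB97M-V/def2-TZVP//B3LYP-D3(BJ)/def2-SVP in the gas phase.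

Let us look at the orbitals of each partner as well. Partner A has the HOMO of partner A at -5.2 eV at B3LYP-D3(BJ)/def2-SVP, along with the LUMO of partner A at -1.5 eV at B3LYP-D3(BJ)/def2-SVP. Partner B has the HOMO of partner B at -7.0 eV at B3LYP-D3(BJ)/def2-SVP, along with the LUMO of partner B at 0.0 eV at B3LYP-D3(BJ)/def2-SVP. Pairing them across the two partners gives a gap of 5.3 eV from the HOMO of partner A to the LUMO of partner B at B3LYP-D3(BJ)/def2-SVP, beside a gap of 5.5 eV from the HOMO of partner B to the LUMO of partner A at B3LYP-D3(BJ)/def2-SVP.

Electrons and bonds are the last thing to read, and a word on the measures comes in here: the charges are IAO charges and the bond orders are of Wiberg's kind, in the IAO basis, at B3LYP-D3(BJ)/def2-SVP. Partner A has given up 0.10 e of charge at the transition state, and partner B has taken up 0.10 e of charge at the transition state. On the alkene carbons, the path opens with C9 with a charge of -0.27 e at the reactant end of the path and reaches C9 with a charge of -0.31 e at the transition state. Its neighbour starts with C2 with a charge of -0.16 e at the reactant end of the path and arrives at C2 with a charge of -0.18 e at the transition state.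

The bonds that form carry a bond order of 0.27 for C8-C9 and a bond order of 0.33 for C1-C2. Two further bonds carry a bond order of 1.59 for C9-C2 and a bond order of 1.36 for C1-N7. Measured against the finished ring, C8-C9 has covered 26% of the way to its product bond order, and C1-C2 has covered 34% of the way to its product bond order. The two forming bonds have made 30% of their change in bond order on average, with a synchronicity of 0.87 at the transition state. The blind forecast that the transition state would be central does not hold: this is an early transition state.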